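`[CH2:2]=[S+:5][O-:1].COC(=O)[CH:6]=[CH2:9]`

In the ring closure of `[CH2:2]=[S+:5][O-:1]` with an alkene, what happens to the barrier and to the transition state when the group on C6 is methoxycarbonyl in one member and methoxy in the other?

Start from the drawn structures. The methoxycarbonyl member pairs `[CH2:2]=[S+:5][O-:1]` with `[CH2:9]=[CH:6]C(=O)OC`, and the methoxy member pairs it with `[CH2:9]=[CH:6]OC`. C2 and O1 are the ends of the chain C2, S5, O1, while C6 and C9 are the two carbons of the double bond. The varied group stands directly on C6, an atom that gains a bond, and C9 sits next to it. Two bonds form, C2-C6 and O1-C9. C2-S5 drops to a single bond, and so does C6-C9. The products, `COC(=O)[C@@H]1COSC1` and `CO[C@@H]1COSC1`, each hold a ring of five atoms.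

Two questions stand open. How high is the barrier for each member? And does the group on C6 show up in C2-C6 alone, or in O1-C9 as well?

Barriers are counted from the separated molecules; unless something else is named they are given in electronic energy, in the gas phase, at ωB97M-V/def2-TZVP//B3LYP-D3(BJ)/def2-SVP. In the calculation, going from the methoxy member to the methoxycarbonyl member lowers the barrier in electronic energy above the separated molecules at ωB97M-V/def2-TZVP//B3LYP-D3(BJ)/def2-SVP in the gas phase by 9.3 kcal/mol, from 27.7 kcal/mol to 18.4 kcal/mol. A second pair of barriers stands beside these: the barrier in electronic energy above the separated molecules at B3LYP-D3(BJ)/def2-SVP in the gas phase for the methoxycarbonyl member, 7.6 kcal/mol, is lower than that for the methoxy member, 15.8 kcal/mol.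

Now to each transition state, beginning with the bond at the carbon that carries the group. How long is C2-C6 at each saddle point? C2-C6 at the transition state of the methoxy member, 2.22 Å, is shorter than that bond at the transition state of the methoxycarbonyl member, 2.32 Å. Then comes the bond at the neighbouring carbon, where O1-C9 at the transition state of the methoxy member, 2.08 Å, is longer than that bond at the transition state of the methoxycarbonyl member, 2.02 Å.

How far have the two new bonds come? The bond orders are of Wiberg's kind, in the IAO basis, at B3LYP-D3(BJ)/def2-SVP. The mean share of their change in bond order that the two forming bonds have made at the transition state of the methoxy member, 39%, and that at the transition state of the methoxycarbonyl member, 37%, are about the same. On the position along the path, the transition state is early in both members.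

How evenly do the two bonds change? The synchronicity at the transition state of the methoxycarbonyl member, 0.91, is smaller than that at the transition state of the methoxy member, 0.99. C2-C6 and O1-C9 are about equally far along at the transition state of the methoxy member.

Where does the step end? As computed, the ring is closed at that point, and the reaction energy in electronic energy between the separate, relaxed molecules of the two sides at ωB97M-V/def2-TZVP//B3LYP-D3(BJ)/def2-SVP in the gas phase for the methoxy member, -30.6 kcal/mol, is higher than that for the methoxycarbonyl member, -34.6 kcal/mol.

Does the O1-C9 distance at the transition state go along with the barrier in this pair?

In this pair the lower barrier in electronic energy above the separated molecules at ωB97M-V/def2-TZVP//B3LYP-D3(BJ)/def2-SVP in the gas phase goes with the shorter O1-C9 distance at the transition state.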